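How close can someone get to the barrier and the bond lengths of this step from the structures alone?

Begin with what the forecaster could see: the structures, the bonds that change, the level, the medium and what was asked. It could see no number of the calculation. The step as drawn is `Cc1nc(n[c:5](c1)[Cl:8])Nc1cc2c(oc(cc2)=O)cc1.c1ccc[n-:4]1>>c1c2oc(ccc2cc(Nc2n[c:5](-[n:4]3cccc3)cc(C)n2)c1)=O.[Cl-:8]`. The change drawn is an attack of an anion at an aromatic carbon that carries a halogen.

In the substrate the ring carbon C5 bears Cl8, and the pyrrolide carries its negative charge on N4. In the products C5-N4 is a new bond, C5-Cl8 is lost, and Cl8 stands alone as chloride.

The forecaster reasoned that the two ring nitrogens would strongly activate C5. It thought the pyrrolide a stabilized anion and chloride a good leaving group. The forecaster expected a clearly exothermic step, so the transition state should come somewhat early on the leaving side. The forecaster pictured both partners bonded to C5 in the transition state. The forecaster expected a stretched C5-Cl8 and a C5-N4 well longer than the final bond. The forecaster assumed that the two partners would attract each other ahead of the attack. It reasoned that part of this attraction must be given up to reach the attack geometry, which should raise the barrier. The forecaster guessed one figure for the barrier and one for each of the two lengths.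

Now the calculation. The origin of energies and geometries is the neural network potential OrbMol v2. Values are gas-phase electronic energy, measured from the complex of both partners, except where stated.

What about the height of the step? The calculation shows a barrier that comes to 14.8 kcal/mol. The blind forecast of 10.0 kcal/mol for the barrier ended up 4.8 kcal/mol too low. The whole step comes with a reaction energy of -38.9 kcal/mol from one end of the path to the other, where the products lie together as one complex. One starting conformer stands behind the barrier.

How far have the two bonds changed at the transition state? GFN2-xTB provided charges and Wiberg bond orders. The optimised structure there has a bond order of 0.26 for C5-N4 at the transition state and a bond order of 0.93 for C5-Cl8. Between the partners, the substrate has taken up charge at the transition state, and the pyrrolide has given up charge at the transition state.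

Take the new bond next. The optimised structures have C5-N4 of length 1.41 Å at the product end of the path and C5-N4 measuring 2.20 Å at the saddle point. The forecast of 1.85 Å for C5-N4 lay 0.35 Å too short.

Then comes the bond to chlorine, with a C5-Cl8 separation of 1.75 Å at the start of the path and C5-Cl8 measuring 1.76 Å in the transition state. The guess of 2.02 Å for C5-Cl8 was 0.26 Å too long. The potential was built to copy ωB97M-V/def2-TZVPD. The energy of the saddle point was lowered by three tenths of a kcal/mol, a correction fitted to DFT on related steps.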